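Look at this case with me, and begin with what the forecaster could see, and what not. It saw the structures and the bonds that change, and it saw no calculated number. Here is the reaction as drawn: `[Br:3][CH2:2]CCC[N:5]([C@]12CC[C@@](C2)(CC1)c1onc(Cc2c[nH]c3c2cccc3)n1)Cc1ccc(cc1)S(=O)(=O)C>>c1cc2[nH]cc(Cc3nc(on3)[C@]34CC[C@@](CC3)([N+:5]3(Cc5ccc(cc5)S(=O)(=O)C)[CH2:2]CCC3)C4)c2cc1.[Br-:3]`. As drawn, the step is a cyclisation in which an amine displaces bromide from its own chain.

What can you read off the drawing? In the reactant, N5 carries a four-carbon chain with Br3 on its terminal carbon C2, a benzyl group bearing a sulfone, and a bridged bicyclic group. Which bonds change? N5-C2 forms and C2-Br3 breaks. The product holds a five-membered ring with one nitrogen in it, and that nitrogen carries a formal positive charge. The bromine leaves as bromide.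

What would you expect from that? The forecaster reasoned that charge would separate in this step. It thought that only the molecule itself would stabilise that charge. That should make the step costly and the transition state late. The forecaster expected the five-membered closure and the primary carbon C2 to lower the barrier. The forecaster thought the benzyl group with its sulfone and the bridged bicyclic group would reduce the nucleophilicity of N5 somewhat. The forecaster concluded that C2-Br3 would be substantially stretched at the transition state. It reasoned that N5-C2 would be well advanced there. The forecaster guessed one figure for the barrier and one length for each of the two bonds.

Now to the numbers. Both geometries and energies come from OrbMol v2, a neural network potential. Gas-phase electronic energy is meant, measured from the path's first minimum, if nothing else is said.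

How high is the step? The calculation arrives at a barrier of 29.5 kcal/mol. The blind forecast of 23.0 kcal/mol for the barrier lies 6.5 kcal/mol under the calculated value. The path started from one initial conformer.

And the energy of the whole step? You get a reaction energy that comes to 13.4 kcal/mol between the two end minima, with the products together as an ion pair.

Now the two bonds. GFN2-xTB gave the bond orders, of Wiberg's kind. They show N5-C2 with a bond order of 0.36 at the saddle, beside C2-Br3 with a bond order of 0.49.

What about the distances? Take C2-Br3 and you find C2-Br3 of length 1.95 Å at the start of the path, and next to it a C2-Br3 distance of 2.58 Å at the saddle point. The guess of 2.55 Å for C2-Br3 is 0.03 Å shorter than the calculated value.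

And N5-C2? The optimised structures have N5-C2 of length 1.54 Å at the path's product end, and beside it an N5-C2 distance of 2.03 Å in the transition state. The guess of 2.05 Å for N5-C2 is 0.02 Å longer than the calculated value. The potential stands in for ωB97M-V with def2-TZVPD. The reaction energy is uphill only because nothing solvates the ions in the gas phase: in a polar solvent such a ring closure runs downhill, to the ammonium salt.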